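The bonds to make and break stand in the labelled reaction `COC(=O)[C:4](C#N)=[N+:7]=[N-:9].Br[C:3]#[CH:6]>>COC(=O)[C@@:4]1(C#N)[N:7]=[N:9][C:3](Br)=[CH:6]1`: C4-C6 and N9-C3 are the new bonds, and no bond is lost outright. As drawn, from left to right, this step is a 1,3-dipolar cycloaddition of a diazo compound to an alkyne. The diazo compound `COC(=O)[C:4](C#N)=[N+:7]=[N-:9]` has one central carbon, C4, that carries a methyl ester group, a cyano group and the diazo unit. In that unit C4 is doubly bonded to N7, and N7 is doubly bonded to the terminal nitrogen N9; as drawn, N7 bears the formal positive charge and N9 the formal negative charge. The alkyne `[CH:6]#[C:3]Br` is bromoacetylene: C3 and C6 share a triple bond, C3 carries the bromine and C6 carries the hydrogen. The labels fix how the two ends pair up. C4 meets C6, the hydrogen-bearing end of the alkyne, and the terminal nitrogen N9 meets C3, the bromine-bearing end. At the saddle point, where the ester carbonyl group is s-trans to the reacting C4-N7 double bond, the reacting atoms C4, N7, N9, C3 and C6 form a ring of five atoms. C4-N7 drops to a single bond, and C6-C3 drops to a double bond. New in the product `COC(=O)[C@:4]1(C#N)[CH:6]=[C:3](Br)[N:9]=[N:7]1` is a five-membered ring with a double bond between the two nitrogens and a double bond between the two alkyne carbons, and the formal charges are gone. C4 now bears the ester group, the cyano group, N7 and C6, four different substituents, and is drawn as one enantiomer. Gas phase, electronic energies, barriers from the separated molecules; the geometries come from B3LYP-D3(BJ)/def2-SVP. -6.9 kcal/mol: by so much this step's barrier moves from B3LYP/def2-SVP, 23.9 kcal/mol, to B3LYP-D3(BJ)/def2-SVP, 17.0 kcal/mol. Its class, 226 steps computed alike, has a median of -7.9 kcal/mol for that change, with eight of ten from -9.7 kcal/mol to -6.2 kcal/mol: this step lies inside that span. What to allow for on a next step of this class computed alike: 1.8 kcal/mol around the barrier at B3LYP/def2-SVP with the class's median added, as in eight of ten or more of these steps. This step's own sum, 16.0 kcal/mol, misses its barrier at B3LYP-D3(BJ)/def2-SVP by 1.0 kcal/mol: within the allowance.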